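Let's begin with what the forecaster could see, and what it could not. It had the drawn structures, the bonds that change, the level and the medium in front of it, and it had no number from the calculation. You get the same drawing: `CO[C:3]([O:9][CH2:4][C:2](c1ccc(C#N)cc1)=[CH2:6])=[S:1]>>CO[C:3](=[O:9])[S:1][CH2:6][C:2](c1ccc(C#N)cc1)=[CH2:4]`. The step drawn here, read from left to right, is a concerted [3,3] rearrangement of an O-allylic thiono compound to the S-allylic thiolo compound.

What can you read off the drawing? In the reactant, C3 carries the methoxy group, a double bond to S1 and a single bond to O9. O9 is joined to C4, C4 is joined to C2, and C2 is double-bonded to C6. C2 also carries the aryl ring with its cyano group. Now go to the right-hand side. S1-C6 forms and O9-C4 breaks. C3-O9 rises to a double bond and S1-C3 drops to a single bond. C4-C2 rises to a double bond and C2-C6 drops to a single bond. The atoms to watch are S1, C3, O9, C4, C2 and C6.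

What would you do with only that? The forecaster reasoned that a weak carbon-sulfur double bond would be traded for a strong carbon-oxygen double bond. It expected a clearly exothermic step from that trade. It concluded that the transition state should therefore be early, on the reactant side. At that point O9-C4 should be stretched yet still close to bonded. The forecaster thought that the large radius of sulfur would let S1-C6 stay long.

And the barrier? The forecaster reasoned that the aryl ring on C2 would conjugate with both the old and the new double bond and ease the transition state. It thought that the cyano group would enhance this effect. It expected the methoxy group on C3 to donate into the growing carbonyl and help as well. The forecaster judged that an all-carbon rearrangement should need a greater climb than this step. It guessed a figure for the barrier and a distance for each of the two bonds.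

What does the calculation say? One convention comes along here: energies are given in electronic energy at ωB97X-D/def2-TZVP//B3LYP-D3(BJ)/def2-SVP in the gas phase, unless something else is named, and a barrier is counted from the minimum at the reactant end of the path. How high is the climb, then? The calculation gives a barrier in electronic energy above the minimum at the reactant end of the path at ωB97X-D/def2-TZVP//B3LYP-D3(BJ)/def2-SVP in the gas phase that comes to 31.5 kcal/mol. The blind forecast of 25.0 kcal/mol for the barrier in electronic energy above the minimum at the reactant end of the path at ωB97X-D/def2-TZVP//B3LYP-D3(BJ)/def2-SVP in the gas phase lies 6.5 kcal/mol under the calculated value. The balance between the two ends comes out as a reaction energy of -11.5 kcal/mol in electronic energy between the minima at the two ends of the path at ωB97X-D/def2-TZVP//B3LYP-D3(BJ)/def2-SVP in the gas phase.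

Now the geometry. The bond that breaks begins as O9-C4 measuring 1.43 Å at the reactant end of the path. The saddle point of the path has O9-C4 measuring 1.87 Å at the transition state. The forecast of 2.05 Å for O9-C4 is 0.18 Å longer than the calculated value.

What of the bond that forms? The product structure shows S1-C6 measuring 1.84 Å at the product end of the path. Back on the saddle point you read S1-C6 measuring 2.55 Å at the transition state. The forecast of 2.55 Å for S1-C6 is exactly the calculated value and counts as a hit.

Next come charges and bond orders, and a word on both: bond orders are Wiberg bond orders in the IAO basis and charges are IAO charges, at B3LYP-D3(BJ)/def2-SVP. The oxygen shows a charge of -0.30 e on O9 at the reactant end of the path and a charge of -0.39 e on O9 at the transition state. The sulfur shows a charge of -0.25 e on S1 at the reactant end of the path and a charge of -0.21 e on S1 at the transition state. At the terminal carbon that meets the sulfur you read a charge of -0.27 e on C6 at the reactant end of the path and a charge of -0.19 e on C6 at the transition state. At the carbon that leaves the oxygen you read a charge of -0.05 e on C4 at the reactant end of the path and a charge of -0.07 e on C4 at the transition state.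

How far have the bonds come? The two bonds drawn as breaking and forming stand at a bond order of 0.44 for O9-C4 and a bond order of 0.32 for S1-C6. Around C3 you read a bond order of 1.41 for C3-O9 and a bond order of 1.32 for S1-C3. Around C2 you read a bond order of 1.30 for C4-C2 and a bond order of 1.50 for C2-C6. In terms of the way covered, O9-C4 has covered 51% of the way to its product bond order, and S1-C6 has covered 33% of the way to its product bond order. Across the pair, the two forming and breaking bonds have made 42% of their change in bond order on average. Comparing the two, O9-C4 is further along than S1-C6 at the transition state. And the overall course? Along the path the bonds change in one stage. Where, then, does the saddle point sit? The blind forecast that the transition state would be early does not hold: the transition state is central.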